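Start with what sits on the reacting atoms. In `Fc1ccccc1[C:6]#[N+:8][S-:3]` the chain runs from C6 through N8 to S3. C6 carries a phenyl ring with a fluorine on the ring position next to the point of attachment. N8 carries the formal plus charge, and S3, at the open end, carries the formal minus charge and nothing else. In `CC(C)(C)[C:1]#[CH:5]` the triple bond joins C1 and C5. C1 carries a tert-butyl group, and C5 carries a single hydrogen. Each partner has two distinct ends, so there are two ways to line them up.

Both ways close a five-membered ring with sulfur and nitrogen side by side, and both make two new bonds. On the substituted carbon at carbon path, C6-C1 forms and S3-C5 forms. That gives `CC(C)(C)[c:1]1[cH:5][s:3][n:8][c:6]1-c1ccccc1F`, with the tert-butyl group and the fluorophenyl ring on neighbouring ring carbons. On the substituted carbon at sulfur path, C6-C5 forms and S3-C1 forms. That gives `CC(C)(C)[c:1]1[cH:5][c:6](-c2ccccc2F)[n:8][s:3]1`, with the tert-butyl group on the ring carbon bonded to sulfur and the ring hydrogen on C5 between the two groups.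

The forecaster reasoned that the tert-butyl group would be the decisive factor. The forecaster reasoned that C1 bonding to C6 would push that group up against the fluorophenyl ring at the site of a short new carbon-carbon bond. The group should instead sit across a long, soft bond when C1 bonds to S3, and C5 should then make the tight bond to C6. The forecaster also reasoned that the alkyl-bearing carbon would be the better partner for a nucleophilic sulfur end, since alkyl substitution should polarise the triple bond. The forecaster expected that the path with C1 at sulfur would have the lower barrier. It judged that the penalty of the other path should set the size of the gap.

Unless something else is named, an energy here is an electronic energy at ωB97M-V/def2-TZVP on geometries from B3LYP-D3(BJ)/def2-SVP in the gas phase, and a barrier is counted from the separated molecules. The blind forecast that the substituted carbon at sulfur path would have the lower barrier holds: the barrier in electronic energy above the separated molecules at ωB97M-V/def2-TZVP//B3LYP-D3(BJ)/def2-SVP in the gas phase on the substituted carbon at sulfur path, 11.2 kcal/mol, is lower than that on the substituted carbon at carbon path, 15.6 kcal/mol. As for the size of the gap, the blind forecast of 2.5 kcal/mol for the gap by which the substituted carbon at sulfur path would lie below the other, both barriers taken in electronic energy above the separated molecules at ωB97M-V/def2-TZVP//B3LYP-D3(BJ)/def2-SVP in the gas phase, came out 1.9 kcal/mol too small, which counts as a hit.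

Now to the transition states, one path at a time. In each path the two lengths to look at are those of the forming bonds, and they tell a chemist how close the new partners have come. The bond orders are of Wiberg's kind, in the IAO basis, at B3LYP-D3(BJ)/def2-SVP. The substituted carbon at carbon path reaches its transition state with lengths of 2.46 Å for C6-C1 and 2.58 Å for S3-C5 at the transition state of the substituted carbon at carbon path. S3-C5 and C6-C1 are about equally far along at the transition state of the substituted carbon at carbon path. The other pairing, the substituted carbon at sulfur path, has lengths of 2.24 Å for C6-C5 and 2.91 Å for S3-C1 at the transition state of the substituted carbon at sulfur path. Placing both saddle points along their paths, the transition state is early in both paths. Set beside each other for the bonding done so far, the two paths are about the same in the mean share of their change in bond order that the two forming bonds have made and the synchronicity, all at the transition state.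

Now the two barriers side by side: the barrier in electronic energy above the separated molecules at ωB97M-V/def2-TZVP//B3LYP-D3(BJ)/def2-SVP in the gas phase of the substituted carbon at sulfur path lies 4.4 kcal/mol below that of the substituted carbon at carbon path. The substituted carbon at sulfur path is favoured over the substituted carbon at carbon path, of the paths computed. Past the saddle points lie the two finished rings, and here the reaction energy in electronic energy between the separate, relaxed molecules of the two sides at ωB97M-V/def2-TZVP//B3LYP-D3(BJ)/def2-SVP in the gas phase on the substituted carbon at sulfur path, -87.4 kcal/mol, is lower than that on the substituted carbon at carbon path, -82.9 kcal/mol. A last look goes to the level used for the geometries: the barrier in electronic energy above the separated molecules at B3LYP-D3(BJ)/def2-SVP in the gas phase on the substituted carbon at sulfur path, 6.7 kcal/mol, is lower than that on the substituted carbon at carbon path, 11.7 kcal/mol.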